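`C/[C:1](C#N)=[C:8](\[OH:3])[C:4](=O)O`

At the saddle point the reacting atoms C1, C8 and C4 form a ring of three atoms, and every change of this step happens inside it or next to it. The reactant `C/[C:1](C#N)=[C:8](\[OH:3])[C:4](=O)O` is an alkene. C1 bears a methyl group and a cyano group; C8 bears the hydroxyl oxygen O3 and the carboxyl carbon C4. In the product `[H]/[O+:3]=[C-:8]/[C:1](C)(C#N)[C:4](=O)O` the carboxyl group stands on C1, which then holds four carbon neighbours. The carboxyl carbon thus moves from one alkene carbon to the other: C4-C8 breaks and C4-C1 forms. C8-C1 drops to a single bond, and C8-O3 rises to a double bond. As drawn, C8 is left with two neighbours only and a formal negative charge, while O3, which still holds its hydrogen, takes a formal positive charge.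

The saddle point and the minima on both sides were optimised at B3LYP-D3(BJ)/def2-SVP in the gas phase; the other levels are single points on those structures. Three questions are open. How high is the climb to the three-membered ring? How much of that number belongs to the dispersion term? By how much does it move when the level is changed?

For the convention, what follows is electronic energy at B3LYP-D3(BJ)/def2-SVP in the gas phase wherever nothing else is named, with each barrier counted from the minimum at the reactant end of the path. The dispersion term comes first: at B3LYP-D3(BJ)/def2-SVP, in electronic energy, the D3(BJ) dispersion term moves the barrier, counted from the minimum at the reactant end of the path, by 0.1 kcal/mol, which counts as about the same. Next is the step to the first of the two levels with the triple-zeta basis: in electronic energy in the gas phase, the change from B3LYP-D3(BJ)/def2-SVP to M06-2X/def2-TZVP//B3LYP-D3(BJ)/def2-SVP lowers the barrier, counted from the minimum at the reactant end of the path, by 1.8 kcal/mol. For the second of them, in electronic energy in the gas phase, the change from B3LYP-D3(BJ)/def2-SVP to ωB97M-V/def2-TZVP//B3LYP-D3(BJ)/def2-SVP lowers the barrier, counted from the minimum at the reactant end of the path, by 3.3 kcal/mol.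

The barriers themselves are given in the same order of levels: keeping the structures of the saddle point and of the minima on both sides as B3LYP-D3(BJ)/def2-SVP gave them, the barrier in electronic energy above the minimum at the reactant end of the path in the gas phase is 77.1 kcal/mol at B3LYP-D3(BJ)/def2-SVP, 77.2 kcal/mol at B3LYP/def2-SVP, 75.3 kcal/mol at M06-2X/def2-TZVP and 73.8 kcal/mol at ωB97M-V/def2-TZVP.

What remains is the energy of the product minimum against the reactant minimum. The geometry's own level yields a 60.6 kcal/mol reaction energy in electronic energy between the minima at the two ends of the path at B3LYP-D3(BJ)/def2-SVP in the gas phase. With the dispersion term left out, the calculation finds a 61.2 kcal/mol reaction energy in electronic energy between the minima at the two ends of the path at B3LYP/def2-SVP//B3LYP-D3(BJ)/def2-SVP in the gas phase. The next single point gives a 56.8 kcal/mol reaction energy in electronic energy between the minima at the two ends of the path at M06-2X/def2-TZVP//B3LYP-D3(BJ)/def2-SVP in the gas phase. The series closes with a 53.9 kcal/mol reaction energy in electronic energy between the minima at the two ends of the path at ωB97M-V/def2-TZVP//B3LYP-D3(BJ)/def2-SVP in the gas phase.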